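What does swapping one group on a four-membered ring do to the barrier for opening that ring? The two starting materials are `FC(F)(F)O[C@H:3]1[CH2:4][C:7](c2ccccc2)=[N:6]1`, the trifluoromethoxy member, and `CC(=O)N(C)[C@H:3]1[CH2:4][C:7](c2ccccc2)=[N:6]1`, the acetyl(methyl)amino member. The ring is made of C3, C4, C7 and N6, with a phenyl group on C7 and a double bond between C7 and N6. Everything is the same in the two molecules apart from the group on C3: an oxygen is bonded to C3 in the trifluoromethoxy member, a nitrogen in the acetyl(methyl)amino member.

Here is the step as drawn for the trifluoromethoxy member: `FC(F)(F)O[C@H:3]1[CH2:4][C:7](c2ccccc2)=[N:6]1>>FC(F)(F)O/[CH:3]=[N:6]/[C:7](c1ccccc1)=[CH2:4]`. C4-C3 breaks and the ring opens. C4-C7 rises to a double bond, N6-C3 rises to a double bond, and C7-N6 drops to a single bond. The varied group therefore sits directly on a reacting atom: C3 is an end of the bond that breaks and also an end of a bond that rises to a double bond.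

That leaves three questions. How far does the swap move the barrier, and in which direction? What happens to the charge at each end of the breaking bond? Where does each chain end up relative to its ring?

For the energies that follow, the level is ωB97M-V/def2-TZVP//B3LYP-D3(BJ)/def2-SVP in the gas phase and the energies are given in electronic energy, unless something else is named; a barrier is counted from the reactant at its lowest located minimum. In the calculation, from the trifluoromethoxy member to the acetyl(methyl)amino member the barrier in electronic energy above the reactant at its lowest located minimum at ωB97M-V/def2-TZVP//B3LYP-D3(BJ)/def2-SVP in the gas phase goes down by 5.0 kcal/mol, from 30.6 kcal/mol to 25.6 kcal/mol.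

Now the two saddle points, where the charges are IAO charges and the bond orders are of Wiberg's kind, in the IAO basis, at B3LYP-D3(BJ)/def2-SVP. As for their place on the path, the transition state is central in both members.

Start with the atom that carries the group. In the computed structures, the charge on C3 at the transition state of the trifluoromethoxy member, 0.21 e, is more positive than that at the transition state of the acetyl(methyl)amino member, 0.12 e. Then comes the other end of the bond that breaks: the charge on C4 at the transition state of the trifluoromethoxy member, -0.37 e, and that at the transition state of the acetyl(methyl)amino member, -0.38 e, are about the same.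

Both members finish as open chains, `C=C(/N=C/OC(F)(F)F)c1ccccc1` and `C=C(/N=C/N(C)C(C)=O)c1ccccc1`. How do these chains stand against their rings? For the end of the step, the calculation has this comparison: the reaction energy in electronic energy between the separate, relaxed molecules of the two sides at ωB97M-V/def2-TZVP//B3LYP-D3(BJ)/def2-SVP in the gas phase for the acetyl(methyl)amino member, -7.5 kcal/mol, is lower than that for the trifluoromethoxy member, -1.8 kcal/mol.

Finally, the method used for the geometries has its own pair of barriers: the barrier in electronic energy above the reactant at its lowest located minimum at B3LYP-D3(BJ)/def2-SVP in the gas phase for the trifluoromethoxy member, 27.1 kcal/mol, is higher than that for the acetyl(methyl)amino member, 22.2 kcal/mol.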